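`CC(=O)[C:3]#[N+:2][S-:9].CC[C:6](C1CC1)=[O:4]`

Two bonds have to be made, C3-C6 and S9-O4, in the step `CC(=O)[C:3]#[N+:2][S-:9].CC[C:6](C1CC1)=[O:4]>>CC[C@@:6]1(C2CC2)[C:3](C(C)=O)=[N:2][S:9][O:4]1`. The step drawn here, read from left to right, is a 1,3-dipolar cycloaddition of a nitrile sulfide to a carbonyl group. This way round is computed here as a rival to the other one; whether partners of these two kinds take it in an experiment is not said here. By bond order is meant the Wiberg bond order in the IAO basis.

Read from the drawing, the nitrile sulfide `CC(=O)[C:3]#[N+:2][S-:9]` carries an acetyl group on C3. C3 is triply bonded to N2, N2 bears the formal positive charge and S9 the formal negative one. The ketone `CC[C:6](=[O:4])C1CC1` has its carbonyl carbon at C6, which holds an ethyl group and a cyclopropyl group, with O4 doubly bonded to it. C3-C6 joins the carbon end of the nitrile sulfide to the carbonyl carbon, and S9-O4 joins its sulfur end to the carbonyl oxygen. Nothing is lost outright: C6-O4 drops to a single bond, and C3-N2, triple on the left, stands double on the right. The product `CC[C@:6]1(C2CC2)[O:4][S:9][N:2]=[C:3]1C(C)=O` holds a five-membered ring and is drawn with no formal charges. Counting round the new ring from C3 gives N2, S9, O4 and C6, and C6 closes back onto C3. The ethyl group and the cyclopropyl group stay on C6, and the acetyl group stays on C3.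

Energies are given in electronic energy at B3LYP-D3(BJ)/def2-SVP in the gas phase, unless something else is named, and a barrier is counted from the complex of the two partners. The pairs to look at along the path are C3 with C6 and S9 with O4. At 1% of the stretch of the path in which the bonds change the electronic energy at B3LYP-D3(BJ)/def2-SVP in the gas phase is 12.5 kcal/mol above the complex of the two partners, with C3-C6 at 2.48 Å (bond order 0.06), S9-O4 at 2.76 Å (0.04).

Where does the transition state lie? The transition state lies at 47% of the stretch of the path in which the bonds change. How high is it? The climb to it comes out as a barrier of 24.2 kcal/mol in electronic energy above the complex of the two partners at B3LYP-D3(BJ)/def2-SVP in the gas phase. Beside it stands a barrier of 26.8 kcal/mol in electronic energy above the complex of the two partners at ωB97M-V/def2-TZVP//B3LYP-D3(BJ)/def2-SVP in the gas phase. How far have the two forming bonds changed there? The two forming bonds have made 39% of their change in bond order at the transition state, on average: by that measure (under 40% early, over 60% late) it is early; where it lies on the way, in per cent of the stretch, is another measure. Along the path the bonds change in one stage.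

C3 and C6, and S9 and O4, are again the atoms to look at. At 50% of the stretch of the path in which the bonds change the electronic energy at B3LYP-D3(BJ)/def2-SVP in the gas phase is 24.0 kcal/mol above the complex of the two partners, with C3-C6 at 1.90 Å (bond order 0.51), S9-O4 at 2.41 Å (0.32). The point at 50% of that stretch is not the path's end: its energy stands 30.7 kcal/mol above the minimum at the product end of the path. The step has a reaction energy in electronic energy between the minima at the two ends of the path at B3LYP-D3(BJ)/def2-SVP in the gas phase that comes to -6.7 kcal/mol. This step's reaction energy is better taken from ωB97M-V/def2-TZVP, which on the same geometries gives -20.2 kcal/mol.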